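`C/[N:4]=[C:7](\C)[O:6][c:9]1ccccc1`

When only one group on the ring is changed in this shift from oxygen to nitrogen, what else moves along with the barrier?

Let us start at that one position: the ring carbon across from C9, where C9 is the ring atom that carries O6. Five choices stand there: hydrogen in `C/N=C(\C)Oc1ccccc1`, 2-furyl in `C/N=C(\C)Oc1ccc(-c2ccco2)cc1`, formyl in `C/N=C(\C)Oc1ccc(C=O)cc1`, methoxy in `C/N=C(\C)Oc1ccc(OC)cc1` and trifluoroacetyl in `C/N=C(\C)Oc1ccc(C(=O)C(F)(F)F)cc1`.

Everything else stays the same, and the hydrogen member serves as the model: `C/[N:4]=[C:7](\C)[O:6][c:9]1ccccc1>>C[N:4]([C:7](C)=[O:6])[c:9]1ccccc1`. The ring carbon C9 leaves O6 and ends up on N4. C9-N4 forms and C9-O6 breaks, O6-C7 rises to a double bond and C7-N4 drops to a single bond, all in the same step. In each member the labels C9, O6, C7 and N4 mean the same atoms, and the methyl group on N4 and the methyl group on C7 stay in place.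

What differs sits across the ring from C9, with no bond to N4, O6 or C7. Read the drawn structures before any number. Formyl and trifluoroacetyl both join the ring through a carbonyl carbon. The 2-furyl group joins through a carbon of a second, five-membered ring. Methoxy joins through an oxygen. Hydrogen stands there as the plain ring with no group at all. Keep those four groupings in mind while the numbers come in.

Two questions stand open. How high is the climb for each member? Which quantity moves with it from one member to the next?

Energies come in now: energies are given in electronic energy at ωB97M-V/def2-TZVP//B3LYP-D3(BJ)/def2-SVP in the gas phase, unless something else is named, and a barrier is counted from the reactant at its lowest located minimum. In rising order of the barrier in electronic energy above the reactant at its lowest located minimum at ωB97M-V/def2-TZVP//B3LYP-D3(BJ)/def2-SVP in the gas phase: the trifluoroacetyl member, 34.0 kcal/mol; the formyl member, 36.2 kcal/mol; the 2-furyl member, 40.3 kcal/mol, and the hydrogen member, 41.1 kcal/mol, about the same; the methoxy member, 44.2 kcal/mol. The calculation gives a range of 10.2 kcal/mol between the lowest and the highest value of the barrier in electronic energy above the reactant at its lowest located minimum at ωB97M-V/def2-TZVP//B3LYP-D3(BJ)/def2-SVP in the gas phase in the series.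

Take the reaction energy first. In rising order of the reaction energy in electronic energy between the separate, relaxed molecules of the two sides at ωB97M-V/def2-TZVP//B3LYP-D3(BJ)/def2-SVP in the gas phase: the methoxy member, -21.0 kcal/mol, and the 2-furyl member, -20.2 kcal/mol, and the hydrogen member, -20.1 kcal/mol, about the same; the formyl member, -18.8 kcal/mol, and the trifluoroacetyl member, -18.6 kcal/mol, about the same. Does the reaction energy go along with the barrier here?

Among the five members, in every pair that differs in both, the lower barrier in electronic energy above the reactant at its lowest located minimum at ωB97M-V/def2-TZVP//B3LYP-D3(BJ)/def2-SVP in the gas phase goes with the higher reaction energy between the separate, relaxed molecules of the two sides; in three further pairs the barrier differs though the reaction energy does not.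

Now the lengths at the transition state, beginning with the bond that forms. In rising order of the length of C9-N4 at the transition state: the trifluoroacetyl member, 1.76 Å, and the formyl member, 1.77 Å, about the same; the 2-furyl member, 1.81 Å, and the hydrogen member, 1.83 Å, about the same; the methoxy member, 1.87 Å. Does the C9-N4 distance go along with the barrier?

Among the five members, in every pair that differs in both, the lower barrier in electronic energy above the reactant at its lowest located minimum at ωB97M-V/def2-TZVP//B3LYP-D3(BJ)/def2-SVP in the gas phase goes with the shorter C9-N4 distance at the transition state; in one further pair the barrier differs though that distance does not.

Then comes C9-O6, the bond that breaks. In rising order of the length of C9-O6 at the transition state: the trifluoroacetyl member, 1.61 Å, and the formyl member, 1.63 Å, about the same; the 2-furyl member, 1.69 Å, and the hydrogen member, 1.71 Å, about the same; the methoxy member, 1.75 Å. Does the C9-O6 distance go along with the barrier?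

Among the five members, in every pair that differs in both, the lower barrier in electronic energy above the reactant at its lowest located minimum at ωB97M-V/def2-TZVP//B3LYP-D3(BJ)/def2-SVP in the gas phase goes with the shorter C9-O6 distance at the transition state; in one further pair the barrier differs though that distance does not.

Now the bond orders: bond orders are Wiberg bond orders in the IAO basis, at B3LYP-D3(BJ)/def2-SVP. How far has each of the two bonds come in the members with a carbonyl carbon on the ring? C9-N4 has covered 52% of the way to its product bond order at the transition state of the trifluoroacetyl member, and C9-O6 has covered 35% of the way to its product bond order. C9-N4 is further along than C9-O6 at the transition state of the trifluoroacetyl member. The formyl group brings its own pair: C9-N4 has covered 52% of the way to its product bond order at the transition state of the formyl member, and C9-O6 has covered 37% of the way to its product bond order. In the calculation, at the transition state of the formyl member, C9-N4 is further along than C9-O6.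

What about the other three groupings? C9-N4 has covered 50% of the way to its product bond order at the transition state of the 2-furyl member, and C9-O6 has covered 41% of the way to its product bond order. C9-N4 has covered 49% of the way to its product bond order at the transition state of the hydrogen member, and C9-O6 has covered 42% of the way to its product bond order. C9-N4 has covered 48% of the way to its product bond order at the transition state of the methoxy member, and C9-O6 has covered 45% of the way to its product bond order.

How evenly do the two bonds change? The optimised structures carry a synchronicity of 0.80 at the transition state of the trifluoroacetyl member, a synchronicity of 0.83 at the transition state of the formyl member and a synchronicity of 0.89 at the transition state of the 2-furyl member. The remaining two carry a synchronicity of 0.92 at the transition state of the hydrogen member and a synchronicity of 0.97 at the transition state of the methoxy member.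

Where on the path does the saddle point stand? In the calculation, the transition state is central in all five members.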